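`C=C[N:9]=[N+:2]=[N-:4].COC[C:3](C)=[CH2:5]>>C=C[N:9]1[N:2]=[N:4][C@@:3](C)(COC)[CH2:5]1`

`C=C[N:9]=[N+:2]=[N-:4].CO[C:3](C)=[CH2:5]>>C=C[N:9]1[N:2]=[N:4][C@@:3](C)(OC)[CH2:5]1`

Read from left to right, both reactions drawn here are of one class: each is a 1,3-dipolar cycloaddition of an azide to an alkene.

One change separates the two: the group on C3. In the methoxymethyl member, C3 carries a methoxymethyl group, with a methylene between C3 and the ether oxygen; in the methoxy member, C3 carries a methoxy group, with that oxygen bonded straight to C3. Everything else is shared. The azide is vinyl azide in both: N9 carries the vinyl group, N2 is the central nitrogen with the formal plus charge, and N4 is the terminal nitrogen with the formal minus charge. The alkene partner has its double bond between C5 and C3: C5 is a bare methylene end, and C3 also bears a methyl group. Two bonds form, N9-C5 and N4-C3. Nothing breaks outright: C5-C3 drops to a single bond, and N9-N2 drops to a single bond too. The changed group therefore sits directly on a reacting atom, C3, which gains the new bond to N4. Each product is a five-membered ring of N9, N2, N4, C3 and C5, with N2 and N4 joined by a double bond, the vinyl group on N9, and C3 holding N4, C5, the methyl group and the changed group.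

Two barriers that lie 1.0 kcal/mol or less apart count as too close to call; the numbers compared are electronic energies in the gas phase; the two barriers have the same kind of zero: the separated molecules; no structure is optimised anew for either level: the geometries are those of B3LYP-D3(BJ)/def2-SVP.

At B3LYP/def2-SVP the calculation gives 20.9 kcal/mol for the methoxymethyl member and 26.5 kcal/mol for the methoxy member; the methoxymethyl member's is the lower by 5.6 kcal/mol.

At B3LYP-D3(BJ)/def2-SVP the barrier is 14.4 kcal/mol for the methoxymethyl member and 20.3 kcal/mol for the methoxy member; between the two lies a gap of 5.9 kcal/mol, the methoxymethyl member being the lower.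

Set against B3LYP/def2-SVP, B3LYP-D3(BJ)/def2-SVP moves the methoxymethyl member's barrier by -6.5 kcal/mol and the methoxy member's by -6.2 kcal/mol; the gap, the methoxy member's barrier less the methoxymethyl member's, goes from +5.6 kcal/mol to +5.9 kcal/mol: a move of 0.3 kcal/mol.

Over 648 counted pairs, made of 640 reactions of this class, a barrier's move has a median size of 7.5 kcal/mol, a gap's move one of 0.6 kcal/mol, and eight of ten gaps move by no more than 1.2 kcal/mol; counted over the 355 pairs whose gap is called at B3LYP/def2-SVP: the same order at B3LYP-D3(BJ)/def2-SVP in 294, the other order in 1, too close to call in 60; this pair is one of those counted.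

For a further pair of this class, take the gap at B3LYP/def2-SVP as the estimate of the gap at B3LYP-D3(BJ)/def2-SVP, usually to within 1.2 kcal/mol; against a gap's 0.6 kcal/mol, a barrier's own median move is 7.5 kcal/mol: twice as much or more; what is counted is what the change of level does to a pair's gap, not the error of either level.

For this pair the gap's move is 0.3 kcal/mol: within the 1.2 kcal/mol that covers eight cases of ten; the methoxymethyl member has the lower barrier at B3LYP/def2-SVP and at B3LYP-D3(BJ)/def2-SVP alike: the order holds.

How often such an estimate holds was counted on some computed cases of the class; for further cases it may hold less often.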